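Start with the groups on the reacting atoms, as this drawing gives them: `[N-:8]=[N+:2]=[O:5].C[C:9](C)=[CH:3]C1OCCO1>>C[C:9]1(C)[N:8]=[N:2][O:5][C@@H:3]1C1OCCO1`. The step drawn here, read from left to right, is a 1,3-dipolar cycloaddition of nitrous oxide to an alkene. What sits on the two alkene carbons? C9 carries two methyl groups, and C3 carries one hydrogen and a ring substituent. That substituent has five ring atoms, two oxygens and three carbons, and the carbon bonded to C3 stands between the two oxygens. And the other molecule? You have a chain of three atoms, N8, N2 and O5, with N2 in the middle, joined to each end by a double bond; N2 bears a formal plus charge and N8 a formal minus charge. What is new on the product side? Two bonds form: O5-C3 forms at the carbon with the ring substituent, and N8-C9 forms at the carbon with the two methyl groups. Which drawn bonds are gone? None is gone outright: C3-C9 drops to a single bond, and O5-N2 drops to a single bond. What do you have on the right? One molecule with no formal charges, built on a new ring of five atoms, C9, N8, N2, O5 and C3, with a double bond between the two nitrogens. C3 is drawn there with a defined configuration.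

Each reaction energy is taken between the separate, relaxed molecules of the two sides; both levels are run on one set of geometries, from B3LYP-D3(BJ)/def2-SVP; electronic energies in the gas phase are used throughout. At M06-2X/def2-TZVP this step's reaction energy is -13.7 kcal/mol; at ωB97M-V/def2-TZVP it is -15.6 kcal/mol; that is a shift of -1.9 kcal/mol. Among the 284 steps counted for this class, the median shift is -2.3 kcal/mol and eight of ten fall between -2.9 kcal/mol and -1.8 kcal/mol; this step, one of those counted, lies inside that span. On a further step of the class, the reaction energy at ωB97M-V/def2-TZVP is estimated as the one at M06-2X/def2-TZVP less 2.3 kcal/mol, with a margin of 0.6 kcal/mol (how far that span reaches from its median); such a margin covers the move from one level to the other and says nothing of the error left at the second. This step by the rule: -13.7 kcal/mol less 2.3 kcal/mol comes to -16.0 kcal/mol, against -15.6 kcal/mol at ωB97M-V/def2-TZVP, a gap of 0.4 kcal/mol, inside the margin; without the median shift the two values lie 1.9 kcal/mol apart.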